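Start with the groups: in `O=[N+]([O-])[C@H]1[C@H](C(F)(F)F)[C@@H:6]2[CH:3]=[CH:4][C@H:8]1[N:2]=[N:1]2` the nitro group sits on the carbon bonded to C8, and the trifluoromethyl group sits on the carbon bonded to C6. C6 carries N1 and C8 carries N2, and the double bond between C3 and C4 links those same two carbons.

Now write out the whole step: `O=[N+]([O-])[C@H]1[C@H](C(F)(F)F)[C@@H:6]2[CH:3]=[CH:4][C@H:8]1[N:2]=[N:1]2>>O=[N+]([O-])[C@H]1[C@H](C(F)(F)F)[CH:6]=[CH:3][CH:4]=[CH:8]1.[N:2]#[N:1]`.

As drawn, from left to right, this step is a retro-Diels-Alder loss of dinitrogen from the bicyclic adduct of an azine and an alkene.

What must change? C8-N2 breaks and N1-C6 breaks, and the two nitrogens leave as dinitrogen, their double bond now drawn as a triple bond. C3-C4 drops to a single bond, while C8-C4 and C6-C3 each rise to a double bond.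

What would you expect from these structures? The forecaster reasoned that six electrons would shift in a cyclic, allowed array with no diradical on the way. It reasoned that the C3-C4 double bond would open this route in place of stepwise cleavage. The forecaster expected the nitro and trifluoromethyl groups to stay outside that array and to bring the barrier slightly below that of the parent system. It reasoned that swapping two weak carbon-nitrogen single bonds for a third nitrogen-nitrogen bond and a carbon-carbon pi bond would make the step run downhill.

So how high is the climb? Here the level is ωB97M-V/def2-TZVP//B3LYP-D3(BJ)/def2-SVP in the gas phase, energies are told in electronic energy and a barrier is measured from the reactant at its lowest located minimum, save where something else is named. The saddle point stands at an 8.7 kcal/mol barrier at ωB97M-V/def2-TZVP//B3LYP-D3(BJ)/def2-SVP in the gas phase, in electronic energy, above the reactant at its lowest located minimum. The blind forecast of 23.0 kcal/mol for the barrier in electronic energy above the reactant at its lowest located minimum at ωB97M-V/def2-TZVP//B3LYP-D3(BJ)/def2-SVP in the gas phase came out 14.3 kcal/mol too high.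

But which barrier do you quote? Take zero-point motion, and the calculation reports a 6.9 kcal/mol barrier at ωB97M-V/def2-TZVP//B3LYP-D3(BJ)/def2-SVP in the gas phase, in electronic energy with zero-point energy, above the reactant at its lowest located minimum. Turn to enthalpy, and you read a 7.1 kcal/mol barrier at ωB97M-V/def2-TZVP//B3LYP-D3(BJ)/def2-SVP in the gas phase, in enthalpy, above the reactant at its lowest located minimum. Free energy comes next, with a 6.8 kcal/mol barrier at ωB97M-V/def2-TZVP//B3LYP-D3(BJ)/def2-SVP in the gas phase, in free energy (harmonic, 1 atm), above the reactant at its lowest located minimum.

The treatment of low modes after Grimme gives each vibration an entropy between that of a harmonic oscillator and that of a free rotor, the closer to the rotor the softer the vibration, while zero-point energy and enthalpy stay harmonic. That treatment yields a 6.8 kcal/mol barrier at ωB97M-V/def2-TZVP//B3LYP-D3(BJ)/def2-SVP in the gas phase, in free energy (low modes after Grimme, 1 atm), above the reactant at its lowest located minimum.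

Change the standard state, and the harmonic route gives a 6.8 kcal/mol barrier at ωB97M-V/def2-TZVP//B3LYP-D3(BJ)/def2-SVP in the gas phase, in free energy (harmonic, 1 M), above the reactant at its lowest located minimum. Grimme's low modes at that standard state leave a 6.8 kcal/mol barrier at ωB97M-V/def2-TZVP//B3LYP-D3(BJ)/def2-SVP in the gas phase, in free energy (low modes after Grimme, 1 M), above the reactant at its lowest located minimum.

And where does the count start? The path's own first minimum serves as a zero too, and from it you have an 8.7 kcal/mol barrier at ωB97M-V/def2-TZVP//B3LYP-D3(BJ)/def2-SVP in the gas phase, in electronic energy, above the minimum at the reactant end of the path.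

Where does the step lead? The path shows a -40.1 kcal/mol reaction energy at B3LYP-D3(BJ)/def2-SVP in the gas phase, in electronic energy, between the minima at the two ends of the path. It also shows a -41.7 kcal/mol reaction energy at ωB97M-V/def2-TZVP//B3LYP-D3(BJ)/def2-SVP in the gas phase, in electronic energy, between the minima at the two ends of the path. The calculation closes with a -40.0 kcal/mol reaction energy at ωB97M-V/def2-TZVP//B3LYP-D3(BJ)/def2-SVP in the gas phase, in electronic energy, between the separate, relaxed molecules of the two sides. The blind forecast of -55.0 kcal/mol for the reaction energy in electronic energy between the separate, relaxed molecules of the two sides at ωB97M-V/def2-TZVP//B3LYP-D3(BJ)/def2-SVP in the gas phase came out 15.0 kcal/mol too low.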